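One starting molecule, two ways out: `C[C:5]([CH3:9])([CH2:8]C(F)(F)F)[N+:10](=[O:3])[O-:7]`. Its nitro group stands on C5, and C5 also carries two methyl groups and a methylene group that bears the trifluoromethyl group. Each way out removes the nitro group from C5 and hands a hydrogen from a neighbouring carbon to O7, one oxygen of that nitro group, giving `O=NO` beside an alkene. On each path two bonds break and one forms. The paths part over the hydrogen. The methylene hydrogen path is drawn as `C[C:5](C)([CH2:8]C(F)(F)F)[N+:10](=[O:3])[O-:7]>>C[C:5](C)=[CH:8]C(F)(F)F.[N:10](=[O:3])[OH:7]`. There H8-C8 breaks, H8-O7 forms, C5-N10 breaks, and C8-C5 rises to a double bond. The methyl hydrogen path is drawn as `C[C:5](CC(F)(F)F)([CH3:9])[N+:10](=[O:3])[O-:7]>>C[C:5](CC(F)(F)F)=[CH2:9].[N:10](=[O:3])[OH:7]`. There H9-C9 breaks, H9-O7 forms, C5-N10 breaks, and C9-C5 rises to a double bond.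

A sceptic wants three things settled before any verdict. What do the two saddle points look like? How high does each barrier stand? And in which distance do the two saddle points part company?

Geometry comes before energy, and talk of bond change needs a yardstick: bond orders are Wiberg bond orders in the IAO basis, at B3LYP-D3(BJ)/def2-SVP. Take the methylene hydrogen path. Its optimised saddle point has lengths of 1.21 Å for H8-O7 and 1.43 Å for H8-C8 and 2.18 Å for C5-N10 at the transition state of the methylene hydrogen path. Which has come further there, the breaking bond to H8 or the forming one? At the transition state of the methylene hydrogen path, H8-C8 and H8-O7 are about equally far along. Now the other path. The methyl hydrogen path has its saddle point at lengths of 1.26 Å for H9-O7 and 1.37 Å for H9-C9 and 2.26 Å for C5-N10 at the transition state of the methyl hydrogen path.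

Where on the way from reactant to products do these two structures stand? The transition state is late in both paths. Is there a gap in how much bond change each has made, or in how evenly it has been made? The two paths are about the same in the mean share of their change in bond order that the three forming and breaking bonds have made and the synchronicity, all at the transition state.

Energies have to enter now, and their terms have to be clear: unless something else is named, an energy here is an electronic energy at ωB97M-V/def2-TZVP on geometries from B3LYP-D3(BJ)/def2-SVP in the gas phase and a barrier is counted from the reactant at its lowest located minimum. Do the two product sides stand apart? The reaction energy in electronic energy between the separate, relaxed molecules of the two sides at ωB97M-V/def2-TZVP//B3LYP-D3(BJ)/def2-SVP in the gas phase on the methyl hydrogen path, 20.8 kcal/mol, and that on the methylene hydrogen path, 21.3 kcal/mol, are about the same. Then the question on which the fork turns: how high is each saddle point? From the methyl hydrogen path to the methylene hydrogen path the barrier in electronic energy above the reactant at its lowest located minimum at ωB97M-V/def2-TZVP//B3LYP-D3(BJ)/def2-SVP in the gas phase goes down by 1.2 kcal/mol, from 45.4 kcal/mol to 44.2 kcal/mol. On these numbers, the methylene hydrogen path is favoured over the methyl hydrogen path, of the paths computed. The geometry calculation carries its own pair of barriers: the barrier in electronic energy above the reactant at its lowest located minimum at B3LYP-D3(BJ)/def2-SVP in the gas phase on the methylene hydrogen path, 41.1 kcal/mol, is lower than that on the methyl hydrogen path, 42.5 kcal/mol.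

What remains is the one breaking bond that the two paths share, the bond at C5. How do the two saddle points compare there? C5-N10 at the transition state of the methylene hydrogen path, 2.18 Å, is shorter than that bond at the transition state of the methyl hydrogen path, 2.26 Å. Does the barrier go along with that distance?

In this pair the lower barrier in electronic energy above the reactant at its lowest located minimum at ωB97M-V/def2-TZVP//B3LYP-D3(BJ)/def2-SVP in the gas phase goes with the shorter C5-N10 distance at the transition state.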